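Trust the drawing and nothing else for now: `O=c1o[cH:1][cH:2][cH:7][c:6]1C(F)(F)F.CS[C:9]#[C:5]C>>CS[C:9]1=[C:5](C)[C@@H:1]2OC(=O)[C@@:6]1(C(F)(F)F)[CH:7]=[CH:2]2`. The pyrone is a six-membered ring with one oxygen. In that ring, C1 carries a hydrogen and is bonded to the ring oxygen. C6 carries the trifluoromethyl group and stands next to the carbonyl carbon. The run C1, C2, C7, C6 links these two ring carbons. In the alkyne, C9 carries the methylthio group, C5 carries a methyl group, and a triple bond joins the two.

The step drawn here, read from left to right, is a Diels-Alder reaction of a 2-pyrone with an alkyne.

Two bonds form: C1-C5 joins the carbon next to the ring oxygen to the methyl-bearing alkyne carbon, and C6-C9 joins the two carbons that carry the trifluoromethyl and methylthio groups. As drawn, C7-C2 rises to a double bond, C2-C1 and C6-C7 each drop to a single bond, and C5-C9 drops from a triple to a double bond.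

What may one infer from those groups? The forecaster reasoned that the lone pair of the methylthio group would make C5 the nucleophilic alkyne carbon. It thought C1 the most electrophilic end of the diene. C5 should reach C1 first, and C6-C9 should close later on the same descent. The forecaster judged C6-C9 to be electronically less favoured. It expected no intermediate, so the path should run in one stage. The forecaster pictured a central transition state. The forecaster reasoned that the pyrone would lose some stabilization. The trifluoromethyl group should help the barrier, and the match of the two partners should help too.

Now the calculation: the level is B3LYP-D3(BJ)/def2-SVP in the gas phase and the energies are given in electronic energy, unless something else is named; a barrier is counted from the complex of the two partners. The bond orders are of Wiberg's kind, in the IAO basis.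

How far apart are C6 and C9, and C1 and C5? 2% into the stretch of the path in which the bonds change, the electronic energy at B3LYP-D3(BJ)/def2-SVP in the gas phase stands at 15.0 kcal/mol above the complex of the two partners; C6-C9 is 3.12 Å long (bond order 0.03), C1-C5 is 2.43 Å long (0.09).

Where does the transition state lie? The transition state comes at 25% of the stretch of the path in which the bonds change. The blind forecast that the transition state would be central does not hold: judged by how far the bond changes have come at the transition state, 33% on average (under 40% early, over 60% late), the transition state is early; the per cent of the stretch says where it lies on the way, which is another measure.

And which of the two new bonds has come the shorter way at that saddle point? At the transition state, C6-C9 is less advanced than C1-C5.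

Do C1-C5 and C6-C9 change together, or one after the other? The blind forecast that C1-C5 would change before C6-C9 along the path holds: along the path C1-C5 changes before C6-C9. C1-C5 reaches half of its change at 24% of the stretch of the path in which the bonds change; C6-C9 reaches half of its change at 66% of that stretch.

How high is the barrier? The calculation returns a 30.6 kcal/mol barrier in electronic energy above the complex of the two partners at ωB97M-V/def2-TZVP//B3LYP-D3(BJ)/def2-SVP in the gas phase. The path itself carries a 25.9 kcal/mol barrier in electronic energy above the complex of the two partners at B3LYP-D3(BJ)/def2-SVP in the gas phase. The blind forecast of 22.0 kcal/mol for the barrier in electronic energy above the complex of the two partners at B3LYP-D3(BJ)/def2-SVP in the gas phase came out 3.9 kcal/mol too low.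

How many stages does the path have? The blind forecast that the path would run in one stage holds: the path has a single stage.

And how close do C6 and C9 come? 98% into the stretch of the path in which the bonds change, the electronic energy at B3LYP-D3(BJ)/def2-SVP in the gas phase stands at 9.9 kcal/mol below the complex of the two partners; C6-C9 is 1.73 Å long (bond order 0.85), C1-C5 is 1.53 Å long (0.96). At 98% of that stretch the path is not yet at its end: the energy there lies 16.2 kcal/mol above the minimum at the product end of the path. The step as drawn has a reaction energy of -26.1 kcal/mol in electronic energy between the minima at the two ends of the path at B3LYP-D3(BJ)/def2-SVP in the gas phase.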